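Look first at what sits on the reacting atoms. The reactant is `[H]/N=[C:4](\C)[C:6](=O)[CH:3]=[CH2:5]`. C4 is an imine carbon: it carries a methyl group and a doubly bonded nitrogen with one hydrogen. C6 is a carbonyl carbon, bonded to C4 on one side and to C3 on the other. C3 and C5 are the two carbons of a vinyl group, and C5 is the terminal methylene.

Which bonds change? In both channels C6-C4 breaks, and C4 finds a new partner on the vinyl group. In channel 2, written `[H]/N=[C:4](\C)[C:6](=O)[CH:3]=[CH2:5]>>[H]/N=[C:4](\C)[CH2:5][CH:3]=[C:6]=O`, C4-C5 forms, C6-C3 rises to a double bond, and C3-C5 drops to a single bond. The product `[H]/N=[C:4](\C)[CH2:5][CH:3]=[C:6]=O` is an open chain in which C6 is doubly bonded to both its oxygen and C3. In channel 1, written `[H]/N=[C:4](\C)[C:6](=O)[CH:3]=[CH2:5]>>[H]/N=[C:4](\C)[CH:3]1[C:6](=O)[CH2:5]1`, C4-C3 forms and C6-C5 forms, and C3-C5 drops to a single bond. The product `[H]/N=C(\C)C1CC1=O` holds a three-membered ring that includes the carbonyl carbon. At each saddle point the reacting atoms form a ring of four atoms.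

What would you guess from the drawings alone? The forecaster reasoned that the imine double bond on the migrating carbon could spread developing charge in channel 2. It thought that the open-chain product would carry no ring penalty. For channel 1 the forecaster argued that the small ring with its carbonyl group would be costly to make, and that the transition state would have to bend toward ring closure while C4 is being handed over. The forecaster judged that nothing on the reacting atoms would help a forming small ring. The forecaster expected that channel 2 would have the lower barrier, by a clear gap.

Before any energy, the conventions: the level is B3LYP-D3/TZVP in the gas phase and the energies are given in electronic energy, unless something else is named; a barrier is counted from the reactant as the data set optimised it on its own. The energies are the RGD1 data set's own, at B3LYP-D3/TZVP; the set assigned each saddle point to its reaction with a trained classifier and reports no path followed from any of them at a DFT level; bond orders and charges are ours, at B3LYP-D3(BJ)/def2-SVP on the data set's geometries. On which barrier lies below the other, the blind forecast that channel 2 would have the lower barrier holds: the barrier in electronic energy at B3LYP-D3/TZVP in the gas phase (above the reactant as the data set optimised it on its own) on channel 1, 84.2 kcal/mol, is higher than that on channel 2, 81.3 kcal/mol. As to the size of the difference, the blind forecast of 9.0 kcal/mol for the gap by which channel 2 would lie below the other, both barriers taken in electronic energy at B3LYP-D3/TZVP in the gas phase (above the reactant as the data set optimised it on its own), came out 6.1 kcal/mol too large. Set side by side, the barrier in electronic energy at B3LYP-D3/TZVP in the gas phase (above the reactant as the data set optimised it on its own) of channel 2 lies 2.9 kcal/mol below that of channel 1. Is that enough to separate them? The calculation's own reading is that channel 2 and channel 1 lie too close to name a winner.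

Now look at the two saddle points as still pictures. The optimised saddle point of channel 2 has lengths of 2.21 Å for C4-C5 and 2.07 Å for C6-C4 at the transition state of channel 2. For channel 1 you find lengths of 2.43 Å for C6-C5 and 2.06 Å for C4-C3 and 2.31 Å for C6-C4 at the transition state of channel 1. One more convention is needed here: by bond order is meant the Wiberg bond order in the IAO basis, by charge the IAO charge, at B3LYP-D3(BJ)/def2-SVP on the data set's geometries. How far have the bonds of channel 1 come? On the two new bonds, C4-C3 is further along than C6-C5 at the transition state of channel 1, and at the transition state of channel 1, C4-C3 is less advanced than C6-C4. On position, the transition state is central in both channels.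

And the product sides? Here the reaction energy in electronic energy at B3LYP-D3/TZVP in the gas phase (between the molecules of the two sides, each as the data set optimised it on its own) on channel 1, 22.0 kcal/mol, is higher than that on channel 2, 3.6 kcal/mol.

Where do the charges differ? Take the terminal carbon: the charge on C5 at the transition state of channel 1, -0.53 e, is more negative than that at the transition state of channel 2, -0.18 e. Does the charge on C5 go along with the barrier?

In this pair the lower barrier in electronic energy at B3LYP-D3/TZVP in the gas phase goes with the less negative charge on C5 at the transition state.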